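I start with the drawn ring. `C[C:2]1=[C:4](Oc2ccccc2)[CH2:9][S:3](=O)(=O)[CH2:1]1` is a five-membered ring of C1, C2, C4, C9 and S3. A methyl group sits on C2 and a phenoxy group sits on C4, and these two carbons share the ring's double bond. C1 and C9 are methylene carbons. Each is bonded to S3, which carries two oxygens.

Now the products, `[CH2:1]=[C:2](C)[C:4](=[CH2:9])Oc1ccccc1` and `O=[S:3]=O`. I count what must change. C1-S3 breaks and C9-S3 breaks, so two bonds break. C9-C4 rises to a double bond. C2-C1 rises to a double bond. C4-C2 drops to a single bond. The methyl group stays on C2 and the phenoxy group stays on C4. Sulfur leaves with both its oxygens.

This step has one saddle point. It and the minima on both sides were optimised at B3LYP-D3(BJ)/def2-SVP in gas phase. Every other level here is a single point on those geometries. So I have three questions. How high is the barrier at the geometry's own level? What does each other level give for this saddle point? What does each level give for the reaction energy?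

Energies are given in electronic energy at B3LYP-D3(BJ)/def2-SVP in the gas phase, unless something else is named, and a barrier is counted from the reactant at its lowest located minimum. I begin at the geometry's own level, where the calculation arrives at a barrier in electronic energy above the reactant at its lowest located minimum at B3LYP-D3(BJ)/def2-SVP in the gas phase that comes to 19.5 kcal/mol. With the same functional and another basis set, I have a barrier in electronic energy above the reactant at its lowest located minimum at B3LYP-D3(BJ)/6-31G(d)//B3LYP-D3(BJ)/def2-SVP in the gas phase that comes to 21.7 kcal/mol. Another functional with another basis set brings a barrier in electronic energy above the reactant at its lowest located minimum at M06-2X/6-311+G(d,p)//B3LYP-D3(BJ)/def2-SVP in the gas phase that comes to 28.0 kcal/mol.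

Now the ring against its two products. I keep the same order of levels. The geometry's own level brings a reaction energy of 10.0 kcal/mol in electronic energy between the separate, relaxed molecules of the two sides at B3LYP-D3(BJ)/def2-SVP in the gas phase. Next comes a reaction energy of 13.5 kcal/mol in electronic energy between the separate, relaxed molecules of the two sides at B3LYP-D3(BJ)/6-31G(d)//B3LYP-D3(BJ)/def2-SVP in the gas phase. The third level brings a reaction energy of 14.1 kcal/mol in electronic energy between the separate, relaxed molecules of the two sides at M06-2X/6-311+G(d,p)//B3LYP-D3(BJ)/def2-SVP in the gas phase.

I return to the barrier and count each shift from the geometry's own level. I take the basis set change first. In electronic energy in the gas phase, the change from B3LYP-D3(BJ)/def2-SVP to B3LYP-D3(BJ)/6-31G(d)//B3LYP-D3(BJ)/def2-SVP raises the barrier, counted from the reactant at its lowest located minimum, by 2.2 kcal/mol. Then I take the change of functional and basis set. In electronic energy in the gas phase, the change from B3LYP-D3(BJ)/def2-SVP to M06-2X/6-311+G(d,p)//B3LYP-D3(BJ)/def2-SVP raises the barrier, counted from the reactant at its lowest located minimum, by 8.5 kcal/mol.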